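How high is the barrier for this step, and how far apart do the reacting atoms stand at the transition state?

Let us begin with the drawn structures: `c12OC[C@@H](c3c(OC)cc(OC)c(C([CH:5]=[CH2:4])(C)C)c3)Cc1ccc(O)c2O.[C:1](#[N+:6][O-:9])c1ccc(F)cc1>>c1c(c(OC)cc(c1[C@H]1Cc2ccc(c(c2OC1)O)O)OC)C(C)(C)[C@@H:5]1[O:9][N:6]=[C:1](c2ccc(cc2)F)[CH2:4]1`. As drawn, the step is a cycloaddition of a nitrile oxide to a terminal alkene. Take the substrate part by part. C4 is the terminal carbon of its alkene and C5 is the inner carbon. C5 is joined to a quaternary carbon that bears two methyl groups and a ring with two methoxy groups. In the fluorophenyl nitrile oxide, C1 carries the fluorinated ring and is bound to N6, and N6 is bound to O9. On the product side, C4-C1 and C5-O9 are new bonds, C4-C5 becomes a single bond, and C1-N6 drops from a triple to a double bond. The product carries a new five-membered ring.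

Before any calculation, somebody could only reason from these drawings. The forecaster was shown the structures, the changing bonds, the method and the questions, but no number. The forecaster reasoned that the open terminal C4 would bond readily to C1. It thought the main orbital interaction would favour carbon-carbon bonding at that terminus. The forecaster reasoned that the quaternary carbon beside C5 would hold O9 further away. It expected C4-C1 to be the shorter of the two forming bonds at the transition state.

For the barrier, the forecaster judged that bending the nitrile oxide at C1 and at nitrogen would carry much of the cost. It assumed the alkene would bring no activation of its own. It reasoned that forming two new bonds would provide a strong driving force. It expected the quaternary centre to add some cost at C5, and it expected dispersion contacts between the rings to offset part of that cost. The forecaster concluded with one figure for the barrier and one length for each forming bond.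

The origin of both geometries and energies is a neural network potential named OrbMol v2. The potential was built to copy ωB97M-V with def2-TZVPD. Geometries and energies both carry a correction from a small network trained on related steps at the potential's target DFT level. The measure is gas-phase electronic energy, from the separate molecules.

Between the two drawn sides stands a -53.4 kcal/mol reaction energy between the separate, relaxed molecules of the two sides. For the step itself, the calculation arrives at a barrier of 12.0 kcal/mol. The blind guess of 11.0 kcal/mol for the barrier ended up 1.0 kcal/mol too low. One starting conformer lies behind the barrier.

Now look inside the saddle point. Wiberg bond orders and charges were taken from GFN2-xTB. The two forming bonds show a bond order of 0.28 for C4-C1 at the saddle point and a bond order of 0.17 for C5-O9. The same structure has a bond order of 1.68 for C4-C5, a bond order of 2.03 for C1-N6 and a bond order of 1.38 for N6-O9. Charge has moved between the partners as well: the substrate has given up electron density at the saddle point, and the fluorophenyl nitrile oxide has taken up electron density at the transition state.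

That leaves the distances you asked about. As a reference for the new bonds, take C4-C1 at 1.50 Å in the path's last minimum and C5-O9 at 1.45 Å at the path's product end. The optimised saddle point has a C4-C1 separation of 2.13 Å. The forecast of 2.23 Å for C4-C1 came out 0.10 Å too long. For the carbon-oxygen contact, the computed structure shows a C5-O9 separation of 2.39 Å at the transition state. The forecast of 2.44 Å for C5-O9 came out 0.05 Å too long.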